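`CC(=O)[N:9]([NH2:8])[CH:2](C)[C:3](=O)O`

An acetyl group and the nitrogen N8 sit on N9, and N9 is also bonded to C2, which holds a methyl group, a hydrogen and the carboxylic acid carbon C3: `CC(=O)[N:9]([NH2:8])[CH:2](C)[C:3](=O)O>>[H]/[N:8]=[N+:9](/C(C)=O)[CH-:2]C.O=[CH:3]O`. This step is classed by the bonds that change in it: a carbon-hydrogen bond forms, a carbon-carbon bond breaks, a hydrogen-nitrogen bond breaks and a nitrogen-nitrogen single bond becomes a double bond; the other members are steps that start from one molecule, taken from a public data set and computed anew, that share this pattern. Of a structure only the changing bonds, and which of them have an atom in common, decide on membership; 10 non-hydrogen atoms is the largest member's size.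

The reactant is a single molecule, a carboxylic acid with a substituted nitrogen on the carbon next to the acid group. N9 carries no hydrogen. N8 stands at the end of the chain as an amino nitrogen with two hydrogens, and H8 is the one of these that moves. C3 carries a carbonyl oxygen and a hydroxyl group. The atoms that exchange H8 are N8 and C3, and the chain between them runs through N9 and C2.

Two bonds break in this step and one forms. C2-C3 breaks, and the acid carbon parts from the rest of the molecule. N8-H8 breaks in the same step, and C3-H8 forms as the new bond.

Two molecules stand on the product side. One is formic acid, where C3 now bears the former H8. The other is new in having a nitrogen-nitrogen double bond and two formal charges: N9 is drawn positive and still bears the acetyl group, C2 is drawn negative with its hydrogen and methyl group, and N8 now has a single hydrogen.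

Measured from the minimum at the reactant end of the path, the two barriers share one level, B3LYP-D3(BJ)/def2-SVP, which also gave geometries and harmonic frequencies; the gas counts as ideal, 1 atm, 298.15 K; in this class one molecule passes through the saddle point. To the electronic barrier are added the changes in zero-point energy and thermal enthalpy and the entropy term, which is minus the temperature times the change in entropy. This step's barrier: 68.5 kcal/mol in electronic energy, 64.3 kcal/mol in free energy; the correction is -4.2 kcal/mol. 51 steps counted for the class: a median correction of -5.5 kcal/mol, four in five between -6.5 kcal/mol and -4.6 kcal/mol; this step's correction lies over that range. Taking 5.5 kcal/mol off the electronic barrier of each of these steps gave the one in free energy to within 1.0 kcal/mol in at least four cases in five: the margin to keep. Here: 68.5 kcal/mol less 5.5 kcal/mol leaves 63.0 kcal/mol, against 64.3 kcal/mol computed: 1.3 kcal/mol apart, outside the margin.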